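Look at the drawing with me: `c1ccc([N-:5][N+:2]#[CH:4])cc1.C[C@H](C(F)(F)F)[CH:6]=[O:7]>>C[C@H](C(F)(F)F)[C@@H:6]1[N:5](c2ccccc2)[N:2]=[CH:4][O:7]1`. What sits on the reacting atoms? N5 carries a phenyl ring and a formal negative charge, and its neighbour N2 carries the formal positive charge. C4, at the far end of that chain, bears one hydrogen. C6 is an aldehyde carbon, and its neighbouring carbon holds a methyl group and a trifluoromethyl group. As drawn, from left to right, this step is a 1,3-dipolar cycloaddition of a nitrile imine to a carbonyl group. To keep the two molecules apart in what comes next, partner A is `[CH:4]#[N+:2][N-:5]c1ccccc1`, which bears N2, C4 and N5, and partner B is `C[C@@H]([CH:6]=[O:7])C(F)(F)F`, which bears C6 and O7.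

Which bonds have to form? Two of them: C4-O7 and N5-C6. The product holds a five-membered ring. What happens to the bonds already there? C4-N2 is drawn triple on the left and double on the right, and O7-C6 drops to a single bond.

Now you have questions to put. Does the path stop at an intermediate on its way? The path runs in one stage. So how long are the new bonds at the saddle point, where the reacting atoms form a ring of five atoms? The optimised structure has 2.08 Å for C4-O7 and 2.15 Å for N5-C6 at the transition state. Set beside these the finished ring, with C4-O7 measuring 1.36 Å at the product end of the path and N5-C6 measuring 1.46 Å.

How far has each bond come? Here, the charges are IAO charges and the bond orders are of Wiberg's kind, in the IAO basis, at B3LYP-D3(BJ)/def2-SVP. The bond order of C4-O7 at the transition state, 0.26, is smaller than that of N5-C6, 0.32. In terms of the whole journey, C4-O7 has covered 24% of the way to its product bond order at the transition state, and N5-C6 has covered 31% of the way to its product bond order. The bonds already present stand at a C4-N2 bond order of 2.19 and an O7-C6 bond order of 1.60. Where does that place the saddle point? On average the two forming bonds stand at 28% of their change in bond order, and the saddle point is early.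

Which partner gives electrons? In the calculation, partner A has given up 0.14 e of charge at the transition state, and partner B has taken up 0.14 e of charge at the transition state.

Next, what does it cost to bend each partner into shape? A word on the energies: unless something else is named, an energy here is an electronic energy at ωB97M-V/def2-TZVP on geometries from B3LYP-D3(BJ)/def2-SVP in the gas phase and a barrier is counted from the complex of the two partners. The electronic distortion energy of partner B at B3LYP-D3(BJ)/def2-SVP in the gas phase, 6.3 kcal/mol, is smaller than that of partner A, 16.6 kcal/mol. Against that cost stands an electronic interaction energy of -20.7 kcal/mol between the two distorted partners at the transition state at B3LYP-D3(BJ)/def2-SVP in the gas phase.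

How high is the barrier, then? The calculation gives a 12.3 kcal/mol barrier at ωB97M-V/def2-TZVP//B3LYP-D3(BJ)/def2-SVP in the gas phase, in electronic energy, above the complex of the two partners. And where does the step end? The path closes with a -49.0 kcal/mol reaction energy at ωB97M-V/def2-TZVP//B3LYP-D3(BJ)/def2-SVP in the gas phase, in electronic energy, between the minima at the two ends of the path.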